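Question: for the fragmentation `C[CH:6](C)[C:1](C)(C)[NH:2][CH2:8]N>>C[C-:1](C)/[NH+:2]=[CH:8]\N.C[CH2:6]C`, which bonds change, how does the path run from the reactant end to the product end, and how high is the barrier?

Start with the drawn reactant `C[CH:6](C)[C:1](C)(C)[NH:2][CH2:8]N`. C1 is a quaternary carbon that carries two methyl groups, the nitrogen N2 and the carbon C6. C6 is the central carbon of an isopropyl group and has two methyl groups and a hydrogen of its own. N2 bears a hydrogen and links C1 to C8. C8 is a methylene carbon that also carries an amino group, and H8 is a hydrogen on it. In the products, C6 has left with the former H8 as propane, `C[CH2:6]C`. What remains is `C[C-:1](C)/[NH+:2]=[CH:8]\N`, drawn with a negative formal charge on C1, a positive formal charge on N2 and a double bond from N2 to C8. Three bonds are therefore at stake as drawn. C1-C6 breaks, C8-H8 breaks, and C6-H8 forms.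

From the structures alone, the forecaster reasoned that the electrons of the broken carbon-carbon bond would stay on C1 as a negative charge next to a positive nitrogen. It reasoned that such a separation of charge without any medium around it should be costly, and that the two methyl groups on C1 should make it costlier still. The amino group on C8 was thought to give some compensation by helping H8 to leave. The forecaster concluded that the barrier should lie above that of an ordinary fragmentation of this type. The forecaster argued that C6 is saturated, so that H8 could not arrive until C1-C6 had lengthened, and the carbon-carbon cleavage would therefore come before the new bond to hydrogen. The forecaster judged that a product this high in energy should make the transition state late. It pictured a single event, so the path would run in one stage with no intermediate.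

Now the calculation. Two conventions come first: what follows is electronic energy at B3LYP-D3(BJ)/def2-SVP in the gas phase wherever nothing else is named, with each barrier counted from the minimum at the reactant end of the path, and by bond order is meant the Wiberg bond order in the IAO basis, by charge the IAO charge.

The place to look near the start of the stretch is the distance from C6 to its two partners, C1 and H8: 24% into the stretch of the path in which the bonds change, the electronic energy at B3LYP-D3(BJ)/def2-SVP in the gas phase stands at 47.1 kcal/mol above the minimum at the reactant end of the path; C6-H8 is 2.22 Å long (bond order 0.02), C1-C6 is 2.26 Å long (0.72), C8-H8 is 1.10 Å long (0.92).

The next thing to watch is H8 between its two carbons, C8 and C6, close to the top of the path: 74% into that stretch the energy stands at 72.6 kcal/mol; C6-H8 is 1.42 Å long (bond order 0.48), C1-C6 is 2.67 Å long (0.25), C8-H8 is 1.38 Å long (0.46).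

Where does the top itself lie? In the calculation, the transition state comes at 73% of the stretch of the path in which the bonds change. On its character, the blind forecast that the transition state would be late does not hold: judged by how far the bond changes have come, the transition state is central.

Do the bonds change one by one? C1-C6 is half changed at 62% of the stretch of the path in which the bonds change, and C6-H8 is half changed at 74% of that stretch. As to the sequence, the blind forecast that C1-C6 would change before C6-H8 along the path has the numbers leaning its way: they put C1-C6 ahead, though not by enough on every measure for a firm call.

The forecast that the path would run in one stage holds: the path has a single stage.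

How high is the climb? The path's own top corresponds to a barrier of 72.8 kcal/mol in electronic energy above the minimum at the reactant end of the path at B3LYP-D3(BJ)/def2-SVP in the gas phase. A single-point energy on the same geometries yields a barrier of 84.4 kcal/mol in electronic energy above the minimum at the reactant end of the path at ωB97M-V/def2-TZVP//B3LYP-D3(BJ)/def2-SVP in the gas phase. For the height, the blind forecast of 58.0 kcal/mol for the barrier in electronic energy above the minimum at the reactant end of the path at B3LYP-D3(BJ)/def2-SVP in the gas phase was 14.8 kcal/mol too low.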